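How high is the barrier for this step, and what does its transition state look like: `C([N:8]([C@H](CO)CC)CCC[CH2:5][Br:6])c1[nH]c2cccc(c2n1)OCC1CCCCC1>>[CH2:5]1[N+:8]([C@@H](CC)CO)(Cc2[nH]c3cccc(OCC4CCCCC4)c3n2)CCC1.[Br-:6]`?

Seeing only these structures, the forecaster reasoned that a neutral molecule would become an ion pair. It reasoned that the gas phase would offer nothing to pay for that charge separation, so the barrier should carry the full cost.

Let us go slowly and read the drawing before anything else. In kind, the step is a ring closure in which an amine expels bromide from its own chain. N8 carries a chain of four carbons, with Br6 on its terminal carbon C5. N8-C5 forms and C5-Br6 breaks. The new ring of the product has five members, and its nitrogen bears a positive charge beside a bromide ion.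

Now back to the reasons behind the forecast, which pulled in different directions. The forecaster reasoned that the tether would keep the nucleophile close but would bend the attack away from linear. It expected the groups on the nitrogen to add cost as that atom became four-coordinate. Bromide should be a good leaving group with a weak bond to carbon. The nearby hydroxyl group or the ring nitrogen-hydrogen might stabilise the departing bromide, and the polarisable aromatic system should help as well. Any internal contacts in the reactant would be lost, the forecaster thought, and that should count against the reaction. The forecaster judged that these pulls would combine into one estimate of the barrier. For the lengths, it reasoned that unsolvated bromide would need considerable charge development, so the carbon-bromine bond should be stretched well beyond its normal length. It expected the new carbon-nitrogen bond to be fairly advanced but longer than the final bond.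

Now for the calculation itself. The source of structures and energies is OrbMol v2, which is a neural network potential. The measure is gas-phase electronic energy, from the path's first minimum.

For the height of the step, the calculation gives a barrier of 28.6 kcal/mol. The blind forecast of 22.0 kcal/mol for the barrier turned out 6.6 kcal/mol too low. The balance of the whole step comes to a reaction energy of -9.4 kcal/mol from start to end of the path, where the products stay together as an ion pair. The path started from one initial conformer.

Next, the look of the transition state. GFN2-xTB gave the Wiberg bond orders. The two changing bonds show an N8-C5 bond order of 0.38 in the transition structure and a C5-Br6 bond order of 0.49.

Take the new bond and its length. The optimised saddle point shows N8-C5 measuring 1.97 Å in the transition state. The guess of 2.08 Å for N8-C5 ended up 0.11 Å too long. For comparison, the computation yields N8-C5 measuring 1.52 Å at the product end of the path.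

That leaves the bond to bromide, with C5-Br6 of length 1.95 Å at the start of the path and C5-Br6 measuring 2.55 Å at the transition state. The forecast of 2.55 Å for C5-Br6 was right to the printed digit. The potential approximates ωB97M-V with def2-TZVPD.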